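Which of the two alkyne carbons of `C#Cc1ncco1` bonds to the carbon end of `C/C(CC#N)=[S+]\[O-]`, and how far apart in energy do the two orientations lie?

The answer starts from the drawn structures. In `C/[C:2](CC#N)=[S+:8]\[O-:3]`, C2 carries a methyl group and a cyanomethyl group and is double-bonded to S8. S8 carries a formal positive charge and is bonded to O3, which carries a formal negative charge. In `c1coc([C:5]#[CH:9])n1`, C5 bears the oxazole ring, C9 bears only a hydrogen, and a triple bond joins the two. The unit C2, S8, O3 offers its two ends, C2 and O3, to the two ends of the triple bond, and a five-membered ring closes in either orientation.

That gives a fork with two paths. On the substituted carbon at carbon path, C5 goes to C2: C2-C5 forms and O3-C9 forms, giving `C[C@:2]1(CC#N)[S:8][O:3][CH:9]=[C:5]1c1ncco1`. On the substituted carbon at oxygen path, C5 goes to O3: C2-C9 forms and O3-C5 forms, giving `C[C@@:2]1(CC#N)[CH:9]=[C:5](c2ncco2)[O:3][S:8]1`. In both, C2-S8 drops to a single bond and the carbon-carbon triple bond becomes a double bond.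

From the structures one would expect C2 to be the softer end of the unit, with the larger coefficient in the occupied frontier orbital. The forecaster reasoned that O3 would hold its electrons tightly. It reasoned that C9 would carry the larger coefficient in the empty frontier orbital and that the best orbital match would pair C2 with C9 and O3 with C5. The forecaster argued that joining C2 to C5 would put the oxazole ring next to the methyl and cyanomethyl groups. The forecaster expected that the substituted carbon at oxygen path would have the lower barrier and that the two barriers would stand clearly apart.

For the energies that answer this, unless something else is named, an energy here is an electronic energy at ωB97M-V/def2-TZVP on geometries from B3LYP-D3(BJ)/def2-SVP in the gas phase, and a barrier is counted from the separated molecules. The blind forecast that the substituted carbon at oxygen path would have the lower barrier does not hold: the barrier in electronic energy above the separated molecules at ωB97M-V/def2-TZVP//B3LYP-D3(BJ)/def2-SVP in the gas phase on the substituted carbon at oxygen path, 23.2 kcal/mol, is higher than that on the substituted carbon at carbon path, 19.7 kcal/mol. Concerning the size of the separation, the blind forecast of 2.5 kcal/mol for the gap by which the substituted carbon at oxygen path would lie below the other, both barriers taken in electronic energy above the separated molecules at ωB97M-V/def2-TZVP//B3LYP-D3(BJ)/def2-SVP in the gas phase, came out 6.0 kcal/mol too large.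

The next task is to follow each path to its saddle point. Charges are IAO charges and bond orders are Wiberg bond orders in the IAO basis, at B3LYP-D3(BJ)/def2-SVP. At either saddle point the reacting atoms form a ring of five atoms. One optimised structure has C2-C5 at 2.43 Å and O3-C9 at 1.97 Å at the transition state of the substituted carbon at carbon path. The other has C2-C9 at 2.07 Å and O3-C5 at 2.47 Å at the transition state of the substituted carbon at oxygen path, and at the transition state of the substituted carbon at oxygen path, C2-C9 is further along than O3-C5. The transition state is early in both paths.

Setting the two barriers side by side, the barrier in electronic energy above the separated molecules at ωB97M-V/def2-TZVP//B3LYP-D3(BJ)/def2-SVP in the gas phase of the substituted carbon at oxygen path lies 3.5 kcal/mol above that of the substituted carbon at carbon path. The substituted carbon at carbon path is favoured over the substituted carbon at oxygen path, of the paths computed. A second pair of barriers comes from the geometry calculation itself: the barrier in electronic energy above the separated molecules at B3LYP-D3(BJ)/def2-SVP in the gas phase on the substituted carbon at oxygen path, 12.7 kcal/mol, is higher than that on the substituted carbon at carbon path, 8.6 kcal/mol. The two products can be compared as well: the reaction energy in electronic energy between the separate, relaxed molecules of the two sides at ωB97M-V/def2-TZVP//B3LYP-D3(BJ)/def2-SVP in the gas phase on the substituted carbon at carbon path, -57.6 kcal/mol, is lower than that on the substituted carbon at oxygen path, -52.9 kcal/mol.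

What remains is the charge distribution at the two saddle points. The alkyne carbons on the substituted carbon at carbon path show C5 with a charge of -0.15 e at the transition state of the substituted carbon at carbon path and C9 with a charge of -0.07 e. Those on the substituted carbon at oxygen path show C9 with a charge of -0.19 e at the transition state of the substituted carbon at oxygen path and C5 with a charge of 0.02 e. At the carbon end of the unit, the charge on C2 at the transition state of the substituted carbon at carbon path, -0.09 e, and that at the transition state of the substituted carbon at oxygen path, -0.10 e, are about the same. At the oxygen end, the charge on O3 at the transition state of the substituted carbon at carbon path, -0.66 e, is more positive than that at the transition state of the substituted carbon at oxygen path, -0.72 e. Does the charge on O3 at the transition state go along with the barrier?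

In this pair the lower barrier in electronic energy above the separated molecules at ωB97M-V/def2-TZVP//B3LYP-D3(BJ)/def2-SVP in the gas phase goes with the less negative charge on O3 at the transition state.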